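Given `C/[CH:1]=[CH:7]\[CH2:3][O:5]/[CH:6]=[CH:2]/Br>>C[C@H:1]([CH:7]=[CH2:3])[C@H:2](Br)[CH:6]=[O:5]`, which bonds change in this step, and how high is its barrier?

The bonds change in a ring of six atoms at the transition state, C1, C7, C3, O5, C6 and C2, and that ring has the shape of a boat. The reactant as drawn is an open chain with one carbon-carbon double bond on each side of the ether oxygen O5. On one side O5 carries the methylene carbon C3, which is joined to C7, and C7 is doubly bonded to C1. C1 bears the methyl group, and this methyl group and C3 are drawn on the same side of that double bond. On the other side O5 carries C6, which is doubly bonded to C2. C2 bears the bromine, drawn across the double bond from O5.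

C1 and C2 are the two ends of this stretch of six atoms, and they are the atoms that meet. C2-C1 forms, and it is the new carbon-carbon bond. O5-C3 breaks, and it is the one bond lost. The other four bonds of the ring change in the same step: C6-O5 rises to a double bond, C3-C7 rises to a double bond, C2-C6 drops to a single bond and C7-C1 drops to a single bond.

The product is again an open chain, and no atom is gained or lost, so reactant and product are isomers. O5 ends as the oxygen of an aldehyde group at C6, and C3 ends as the methylene end of a vinyl group on C7. C1 and C2 now each carry four different groups, and the product is drawn with both centres defined.

Each number in a solvent rests on single points at the gas-phase geometries, in electronic energy at B3LYP-D3(BJ)/def2-SVP, and is set against the gas phase; the barrier is counted from the minimum at the reactant end of the path; up to 0.5 kcal/mol counts as about the same. For this rearrangement the calculation gives a barrier of 29.3 kcal/mol in the gas phase. Acetonitrile lowers the barrier by 1.2 kcal/mol in the conductor-like model and lowers it by 0.9 kcal/mol in SMD. Toluene lowers the barrier by 0.6 kcal/mol in the conductor-like model and lowers it by 0.5 kcal/mol in SMD: the second counts as about the same as in the gas phase. In the conductor-like model the barrier comes out 0.6 kcal/mol lower in acetonitrile than in toluene. Charges are IAO charges. The labelled atoms are C1, C7, C3, O5, C6 and C2 of the chain as drawn: at them C2-C1 forms, O5-C3 breaks, C6-O5 and C3-C7 rise to double bonds, and C2-C6 and C7-C1 drop to single bonds. Signs aside, the labelled atoms bear 0.16 e more charge at the transition state than at the reactant end of the path. In every 100 steps computed alike whose labelled atoms bear over 0.10 e more charge, signs aside, at the transition state, acetonitrile in the conductor-like model lowers the barrier in 64, raises it in 15 and leaves it about the same in 21: this step belongs to the 64 with the lower barrier; in SMD acetonitrile lowers this step's barrier.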